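Let us begin with what the forecaster had in front of it: the structures, the list of bonds that change, the level of theory and the medium. It had no number from the calculation, neither a length nor an energy. We draw the same thing on the board, `C=[CH:5][O:6]O.C/[CH:4]=[CH:8]\N>>C=[CH:5][C@@H:4](C)[C@@H:8](N)[O:6]O`, and read it as it stands. Partner A is `C=[CH:5][O:6]O`, which bears C5 and O6, and partner B is `C/[CH:4]=[CH:8]\N`, which bears C4 and C8.

Going from left to right, we see that C4-C5 forms, C8-O6 forms and C5-O6 breaks, while C8-C4 drops to a single bond. Oxygen O6 leaves C5 for C8, and the two carbon skeletons join. The peroxide link stays intact, and the terminal double bond of partner A stays too, with C5 now part of a vinyl group on C4. C4 keeps its methyl group and C8 keeps its amino group. The reacting atoms C4, C5, O6 and C8 form a ring of four atoms at the transition state.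

What can one say from this alone? The forecaster reasoned that a four-membered array would be geometrically cramped and electronically poor. The forecaster argued that all four centres would have to change their bonding in one small ring. The barrier should stand above what a six-centre process would cost. The amino group on C8 should let C8 carry positive charge, and the forecaster mistook this for a reason why the electrophilic oxygen O6 should move onto C8 ahead of the rest, though an enamine takes up an electrophile at its far carbon, here C4. The forecaster expected C8-O6 to be fairly advanced at the transition state. The C4-C5 contact was thought to be the weakest interaction in the ring, and it should still be long at that point. The forecaster concluded that one bond mostly made would balance one barely started, and that the transition state should be central, roughly midway between reactants and product.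

Now we turn to the energy of the climb, with one convention beside it: barriers are counted from the separated molecules; unless something else is named they are given in electronic energy, in the gas phase, at M06-2X/def2-TZVP//B3LYP-D3(BJ)/def2-SVP. For this step the calculation gives a barrier of 52.8 kcal/mol in electronic energy above the separated molecules at M06-2X/def2-TZVP//B3LYP-D3(BJ)/def2-SVP in the gas phase. The blind forecast of 45.0 kcal/mol for the barrier in electronic energy above the separated molecules at M06-2X/def2-TZVP//B3LYP-D3(BJ)/def2-SVP in the gas phase lies 7.8 kcal/mol under the calculated value.

The optimised structure at the top of the climb carries a single imaginary frequency of 355i cm-1. What moves in that mode? C4-C5 makes up 15% of the stretching of the three forming and breaking bonds in the imaginary mode, C8-O6 makes up 14% of the stretching of the three forming and breaking bonds in the imaginary mode, and C5-O6 makes up 70% of the stretching of the three forming and breaking bonds in the imaginary mode.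

How far apart do the atoms stand at that point? Take the new carbon-carbon bond: we mark a C4-C5 distance of 1.51 Å at the product end of the path, and beside it a C4-C5 distance of 1.62 Å at the transition state. The forecast of 2.20 Å for C4-C5 is 0.58 Å longer than the calculated value.

Now the contact that O6 makes with C8. The board gets a C8-O6 distance of 1.44 Å at the product end of the path, next to a C8-O6 distance of 2.18 Å at the transition state. For this bond, the forecast of 1.90 Å for C8-O6 is 0.28 Å shorter than the calculated value.

For C5-O6 we note a C5-O6 distance of 1.37 Å at the reactant end of the path and a C5-O6 distance of 1.67 Å at the transition state.

Before we read bonds and atoms, a note on terms: charges are IAO charges and bond orders are Wiberg bond orders in the IAO basis, at B3LYP-D3(BJ)/def2-SVP. Which way does the charge go? Among the frontier orbitals, the gap from the HOMO of partner A to the LUMO of partner B at B3LYP-D3(BJ)/def2-SVP, 7.7 eV, is larger than the gap from the HOMO of partner B to the LUMO of partner A at B3LYP-D3(BJ)/def2-SVP, 5.2 eV. At the saddle point, partner B has given up 0.44 e of charge at the transition state, and partner A has taken up 0.44 e of charge at the transition state. On the atoms, we set O6 with a charge of -0.18 e at the reactant end of the path beside O6 with a charge of -0.31 e at the transition state, and then C4 with a charge of -0.25 e at the reactant end of the path beside C4 with a charge of -0.13 e at the transition state.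

How far has each bond come? The saddle point has a C4-C5 bond order of 0.82, a C8-O6 bond order of 0.24 and a C5-O6 bond order of 0.57. For the old double bond we read a C8-C4 bond order of 1.10. As fractions of the whole change, C4-C5 has made 80% of its change in bond order, C8-O6 has made 27% of its change in bond order, and C5-O6 has made 45% of its change in bond order. The forecaster's guess that C8-O6 would lead, with C4-C5 barely started, does not hold. Across the whole path, along the path the bonds change in one stage. Along the path C8-O6 lags behind C4-C5, and along the path C5-O6 lags behind C4-C5. On average the three forming and breaking bonds stand at 51% of their change in bond order at the transition state, and the calculation assigns a synchronicity of 0.71 at the transition state. Now the position of the saddle point on the path: the blind forecast that the transition state would be central holds: the saddle point is central.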